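The trifluoromethyl member: `C=C/[C:8](C(F)(F)F)=[CH:2]\[CH:7]=[CH:3]/[CH3:5]>>C=C[C@@H:8](C(F)(F)F)/[CH:2]=[CH:7]\[CH:3]=[CH2:5]`. The ethyl member: `C=C/[C:8](CC)=[CH:2]\[CH:7]=[CH:3]/[CH3:5]>>C=C[C@@H:8](CC)/[CH:2]=[CH:7]\[CH:3]=[CH2:5]`.

The two reactions shown share their class: either one, taken from left to right as drawn, is a [1,5]-sigmatropic hydrogen shift.

Same in both members: an open chain of labelled carbons, C8, C2, C7, C3, C5, with H5 on C5 and a vinyl group on C8. Each side of each reaction is one molecule. On the left-hand side C5 is a methyl end and C8 is an alkene carbon with no hydrogen on it. On the right-hand side C5 is a methylene end and C8 is a saturated carbon with four different substituents. New on the right-hand side: the H5-C8 bond. Gone: the H5-C5 bond. C5-C3 rises to a double bond and C7-C2 rises to a double bond, while C3-C7 drops to a single bond and C2-C8 drops to a single bond. The one group that is changed is the group on C8: a trifluoromethyl group in the trifluoromethyl member, an ethyl group in the ethyl member. It sits directly on C8, an atom whose bonds change, on both sides of both reactions: on the left-hand side on a carbon of the double bond C2-C8, on the right-hand side on the carbon that holds the former H5.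

What is compared throughout is the electronic reaction energy at B3LYP-D3(BJ)/def2-SVP; reaction energies are ranked with their signs, the more negative being the lower, and not ranked at 1.0 kcal/mol or less apart; either member's reaction energy is a difference between the reactant and the product, each at its lowest located minimum: right-hand side less left-hand side; the same structures, those optimised in the gas phase, are used in both media.

In the gas phase the trifluoromethyl member shows a reaction energy of 7.3 kcal/mol, the ethyl member one of 8.8 kcal/mol; the trifluoromethyl member's reaction energy is the lower of the two, by 1.5 kcal/mol.

The trifluoromethyl member's reaction energy in a conductor-like polarizable continuum model of acetonitrile amounts to 6.7 kcal/mol, the ethyl member's to 8.9 kcal/mol; the two differ by 2.2 kcal/mol, with the trifluoromethyl member the lower.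

Subtracting the trifluoromethyl member's reaction energy from the ethyl member's gives the energy of a formal exchange: the ethyl member's reaction forwards, the trifluoromethyl member's backwards.

The step from the gas phase to the conductor-like model of acetonitrile changes the reaction energy of the trifluoromethyl member by -0.6 kcal/mol and that of the ethyl member by +0.1 kcal/mol; that takes the difference from +1.5 kcal/mol to +2.2 kcal/mol: a change of 0.7 kcal/mol.

The count for this class covers 146 pairs built from 105 reactions: this change of medium shifts a reaction energy by 0.4 kcal/mol and the difference within a pair by 0.3 kcal/mol, median sizes; in eight pairs out of ten the difference changes by at most 0.7 kcal/mol; a lower member can be named in the gas phase in 81 pairs: in the conductor-like model of acetonitrile the same member is lower in 62, the other in none, and the call is too close in 19; this pair is part of that count.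

On a further pair from this class, take the difference as it stands in the gas phase and use that value in the conductor-like model of acetonitrile: eight pairs out of ten stay within 0.7 kcal/mol; the ranking is kept in 62 of 81 ranked pairs; the 0.3 kcal/mol of a difference compares with 0.4 kcal/mol for a reaction energy on its own: larger, though not double; agreement between the two settings is counted; the accuracy of the continuum model is a separate matter.

The rule, applied to this pair, misses by 0.7 kcal/mol, within the 0.7 kcal/mol allowed; in the gas phase as in the conductor-like model of acetonitrile, the lower reaction energy belongs to the trifluoromethyl member.

How often such an estimate holds was counted on some computed cases of the class; for further cases it may hold less often.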